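`C[C:11]1=[C:3](c2ccc(F)cc2)[CH2:5][CH:6]=[CH:10][CH2:8]1`

Take the ring as drawn. It has six carbons, with double bonds at C3-C11 and C6-C10. C5 and C8 are its two saturated carbons, each with two hydrogens and no substituent. The fluorophenyl group sits on C3, next to C5, and the methyl group sits on C11, next to C8. Here is the step: `C[C:11]1=[C:3](c2ccc(F)cc2)[CH2:5][CH:6]=[CH:10][CH2:8]1>>C[c:11]1[c:3](-c2ccc(F)cc2)[cH:5][cH:6][cH:10][cH:8]1.[H][H]`. The H5-C5 bond breaks, the C8-H8 bond breaks, and H5-H8 forms.

The step drawn here, read from left to right, is a loss of dihydrogen from a cyclohexa-1,4-diene to an arene.

What would you expect from the structures alone? The forecaster reasoned that the ring's aromatization should drive the step. It reasoned that trading two carbon-hydrogen bonds for one hydrogen-hydrogen bond would partly balance that gain. The forecaster expected some extra gain from the fluorophenyl group meeting a full aromatic ring. It expected the methyl group to stabilize the product weakly and to force a twist that would give some of the conjugation back. The forecaster concluded that the reaction would be downhill. Now the climb: the forecaster reasoned that both carbon-hydrogen bonds would have to stretch before the new hydrogen-hydrogen bond and the aromatic stabilization could develop. It expected the substituents to do little to the barrier, which should stay close to that of the unsubstituted diene.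

One thing before any energy: energies are given in electronic energy at ωB97M-V/def2-TZVP//B3LYP-D3(BJ)/def2-SVP in the gas phase, unless something else is named, and a barrier is counted from the reactant at its lowest located minimum. So how high is the climb? The calculation finds a 49.3 kcal/mol barrier in electronic energy above the reactant at its lowest located minimum at ωB97M-V/def2-TZVP//B3LYP-D3(BJ)/def2-SVP in the gas phase. The blind forecast of 47.0 kcal/mol for the barrier in electronic energy above the reactant at its lowest located minimum at ωB97M-V/def2-TZVP//B3LYP-D3(BJ)/def2-SVP in the gas phase was 2.3 kcal/mol too low.

Now go through the kinds of energy, one at a time. Zero-point energy is the vibrational energy that a molecule keeps even at absolute zero. With it included, you arrive at a 44.9 kcal/mol barrier in electronic energy with zero-point energy above the reactant at its lowest located minimum at ωB97M-V/def2-TZVP//B3LYP-D3(BJ)/def2-SVP in the gas phase. Enthalpy comes next, with a 44.3 kcal/mol barrier in enthalpy above the reactant at its lowest located minimum at ωB97M-V/def2-TZVP//B3LYP-D3(BJ)/def2-SVP in the gas phase. Free energy then brings a 45.8 kcal/mol barrier in free energy (harmonic, 1 atm) above the reactant at its lowest located minimum at ωB97M-V/def2-TZVP//B3LYP-D3(BJ)/def2-SVP in the gas phase. What about the low modes? The treatment after Grimme brings a 45.5 kcal/mol barrier in free energy (low modes after Grimme, 1 atm) above the reactant at its lowest located minimum at ωB97M-V/def2-TZVP//B3LYP-D3(BJ)/def2-SVP in the gas phase. And the standard state? The harmonic treatment there gives a 45.8 kcal/mol barrier in free energy (harmonic, 1 M) above the reactant at its lowest located minimum at ωB97M-V/def2-TZVP//B3LYP-D3(BJ)/def2-SVP in the gas phase, and the treatment after Grimme gives a 45.5 kcal/mol barrier in free energy (low modes after Grimme, 1 M) above the reactant at its lowest located minimum at ωB97M-V/def2-TZVP//B3LYP-D3(BJ)/def2-SVP in the gas phase.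

From where do you count? The minimum at the reactant end of the path is a starting point of its own. That zero carries a 49.2 kcal/mol barrier in electronic energy above the minimum at the reactant end of the path at ωB97M-V/def2-TZVP//B3LYP-D3(BJ)/def2-SVP in the gas phase.

And where does the step lead? The path ends with a 0.2 kcal/mol reaction energy in electronic energy between the minima at the two ends of the path at ωB97M-V/def2-TZVP//B3LYP-D3(BJ)/def2-SVP in the gas phase. The same path also carries a -2.6 kcal/mol reaction energy in electronic energy between the minima at the two ends of the path at B3LYP-D3(BJ)/def2-SVP in the gas phase. The separate molecules show a 1.6 kcal/mol reaction energy in electronic energy between the separate, relaxed molecules of the two sides at ωB97M-V/def2-TZVP//B3LYP-D3(BJ)/def2-SVP in the gas phase. The blind forecast of -3.0 kcal/mol for the reaction energy in electronic energy between the separate, relaxed molecules of the two sides at ωB97M-V/def2-TZVP//B3LYP-D3(BJ)/def2-SVP in the gas phase was 4.6 kcal/mol too low.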